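How high is the barrier for this pair of molecules, and how long are the forming bonds at the transition state?

Let us go patiently, and look at the drawn structures: `C(C(NCCSC(=O)C)=O)NC(=O)c1ccc(cc1)-[c:9]1[n:8][n:5][c:3]([n:10][n:11]1)C.[CH:4]1=[CH:2][C@@H]2C[C@H]1CC2>>[N:10]1[C@:3]2([N:5]=[N:8][C@:9](c3ccc(cc3)C(=O)NCC(=O)NCCSC(C)=O)([C@H:2]3[C@@H:4]2[C@H]2C[C@@H]3CC2)[N:11]=1)C`. On the left stands the substrate, whose six-membered ring runs C9, N8, N5, C3, N10, N11. C9 carries a benzene ring, and the para position of that ring carries an amide chain that finishes in a thioester. C3 carries a methyl group. Beside the substrate stands the norbornene, with its double bond between C2 and C4. On the right, C9-C2 and C3-C4 have formed. C2-C4 becomes single, and N8-N5 and N10-N11 rise to double bonds. C9 and C3 are now joined by three bridges: N8 with N5, N11 with N10, and C2 with C4. The drawing shows a cycloaddition of an alkene to a tetrazine, as far as the bicycle that still holds nitrogen.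

Before any number comes in, let us hear a forecast. The forecaster was shown the drawings, the changing bonds, the method and what was asked, but no number. The forecaster reasoned that the four ring nitrogens would give the tetrazine a very low-lying acceptor orbital. It reasoned that the norbornene would come pyramidalised toward the product shape. The methyl group should donate slightly and deactivate the ring a little. The para-amido aryl group should be mildly withdrawing and should roughly offset this. The forecaster assumed that the thioester and amide tail would play no direct part. The forecaster concluded that the step should have an early transition state, and it guessed a barrier on those grounds.

The forecaster then turned to the forming bonds. The forecaster concluded that they should remain long at an early transition state. It judged that the two ends would be inequivalent and that bond formation should be mildly uneven. The forecaster reasoned that conjugation with the aryl ring would resist pyramidalisation at C9. C3 should pyramidalise more readily with only a small methyl group on it. The forecaster thought the aryl group would help stabilise the unbonded end. From this the forecaster expected C3-C4 to be the shorter forming bond and C9-C2 the longer one.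

Now we can turn to the calculation. Both energies and geometries rest on OrbMol v2 (a neural network potential). The potential imitates ωB97M-V/def2-TZVPD. A small network trained on similar steps at the potential's target DFT level corrected geometries and energies alike. Counting starts at the separated molecules, in gas-phase electronic energy.

The calculation shows an 8.3 kcal/mol barrier. The blind forecast of 9.0 kcal/mol for the barrier lay 0.7 kcal/mol too high. The barrier is that of a single initial conformer.

For the whole step there is a -29.3 kcal/mol reaction energy, between the isolated, relaxed molecules of the two sides. The new bonds come to C9-C2 at 1.56 Å at the product end of the path and C3-C4 at 1.55 Å at the product end of the path.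

Next we look inside the saddle point, and a word on the measure comes with it: GFN2-xTB gave the Wiberg bond orders and the charges. For the alkene carbons the transition state shows a bond order of 1.52 for C2-C4 in the transition state. The carbon-nitrogen bonds around the aryl-bearing carbon have a bond order of 1.25 for C9-N8 and a bond order of 1.22 for C9-N11. Those around the methyl-bearing carbon have a bond order of 1.25 for N5-C3 and a bond order of 1.22 for C3-N10. The nitrogen pairs show a bond order of 1.51 for N8-N5 and a bond order of 1.56 for N10-N11. The forming bonds show a bond order of 0.26 for C9-C2 and a bond order of 0.30 for C3-C4.

Now for the lengths you asked about. For the aryl-bearing carbon the optimised structure shows C9-C2 measuring 2.21 Å at the saddle. The forecast of 2.29 Å for C9-C2 ended up 0.08 Å too long. For the methyl-bearing carbon the computed structure has C3-C4 of length 2.14 Å at the saddle. The forecast of 2.21 Å for C3-C4 lay 0.07 Å too long.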